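`C[Si:8](C)(C)[CH2:1][C:3](C1CC1)=[O:5]>>C[Si:8](C)(C)[O:5][C:3](C1CC1)=[CH2:1]`

`C[Si:8](C)(C)[CH2:1][C:3](c1c(F)c(F)c(F)c(F)c1F)=[O:5]>>C[Si:8](C)(C)[O:5][C:3](c1c(F)c(F)c(F)c(F)c1F)=[CH2:1]`

Each of the two reactions drawn here, read from left to right, is a 1,3-shift of a silyl group from carbon to oxygen.

The one change between the two structures is the group on C3: a cyclopropyl group in the cyclopropyl member and a pentafluorophenyl group in the pentafluorophenyl member. The cyclopropyl group is a saturated ring of three carbon atoms. The pentafluorophenyl group is a benzene ring of six carbon atoms, with a fluorine atom on each of the five ring carbons that do not carry the attachment. Apart from that group, the two reactants are drawn alike. Each is a ketone in which C3 is the carbonyl carbon, doubly bonded to O5. C1 is a methylene carbon joining C3 to the silicon atom Si8, which bears three methyl groups. In both reactions the Si8-C1 bond breaks and the Si8-O5 bond forms, so the trimethylsilyl group passes from carbon to oxygen. As drawn, C3-O5 drops to a single bond and C1-C3 rises to a double bond. The varied group stands directly on C3, an atom bonded to both C1 and O5. Neither the bond that forms nor the bond that breaks touches C3 itself, and the bond from C3 to the varied group is drawn alike on both sides. Each product is a silyl enol ether, with C1 as a terminal methylene and the trimethylsilyl group on O5.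

The two barriers have one kind of zero: the reactant at its lowest located minimum; gaps of 1.0 kcal/mol or less are left uncalled; both levels are asked on one set of geometries, optimised at B3LYP-D3(BJ)/def2-SVP; the kind of energy and the medium stay the same throughout: electronic energy, in the gas phase.

At B3LYP/def2-SVP the calculation gives 33.8 kcal/mol for the cyclopropyl member and 34.1 kcal/mol for the pentafluorophenyl member: 0.3 kcal/mol apart, and so too close to call.

The cyclopropyl member's barrier stands at 34.1 kcal/mol and the pentafluorophenyl member's at 35.4 kcal/mol at B3LYP-D3(BJ)/def2-SVP; between the two lies a gap of 1.3 kcal/mol, the cyclopropyl member being the lower.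

Between B3LYP/def2-SVP and B3LYP-D3(BJ)/def2-SVP the two barriers move by +0.3 kcal/mol (the cyclopropyl member) and +1.3 kcal/mol (the pentafluorophenyl member); taken as the pentafluorophenyl member's barrier less the cyclopropyl member's, the gap is +0.3 kcal/mol at B3LYP/def2-SVP and +1.3 kcal/mol at B3LYP-D3(BJ)/def2-SVP, a move of 1.0 kcal/mol.

Over 196 counted pairs, made of 185 reactions of this class, the same change of level moves a barrier by 0.7 kcal/mol in the median and a pair's gap by 0.5 kcal/mol, sizes without sign; eight of ten gaps move by 1.2 kcal/mol or less; of the 139 pairs whose gap is called at B3LYP/def2-SVP, the order is kept at B3LYP-D3(BJ)/def2-SVP by 109, turned round by 2 and too close to call for 28; this pair is one of those counted.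

With a further pair of the class in view, carry the gap over from B3LYP/def2-SVP to B3LYP-D3(BJ)/def2-SVP unchanged and allow 1.2 kcal/mol, which covers eight cases of ten; a barrier by itself moves by 0.7 kcal/mol in the median, more than a gap (0.5 kcal/mol) but less than twice as far; none of these numbers says how accurate either level is.

For this pair the gap's move is 1.0 kcal/mol: within the 1.2 kcal/mol of eight in ten; the order of the two is too close to call at B3LYP/def2-SVP and called at B3LYP-D3(BJ)/def2-SVP, with the cyclopropyl member the lower.

How often such an estimate holds was counted on some computed cases of the class; for further cases it may hold less often.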